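Student: How close can a forecast from the drawn structures come to the barrier and the bond lengths of this step?

Tutor: Let us begin with what the forecaster could see. It had the drawing, `C[CH3:7].C[C:6](C)(O)[CH:1]=O>>C[CH:6](C)O.C[CH2:7][CH:1]=O`, plus the bonds that change, the level and the medium. The numbers of the calculation stayed hidden from it. We can read the drawing the same way. Partner A is `C[CH3:7]`, which bears H7 and C7, and partner B is `C[C:6](C)(O)[CH:1]=O`, which bears C1 and C6. C7 is a carbon of ethane and carries H7. C1 is the aldehyde carbon, and it is joined to C6, which bears two methyl groups and a hydroxyl group. C1-C7 forms and C6-H7 forms, while C7-H7 breaks and C6-C1 breaks. H7 ends on C6 in `C[CH:6](C)O`, and C1 ends on C7 in `C[CH2:7][CH:1]=O`. The reacting atoms C1, C6, H7 and C7 form a ring of four atoms.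

Now follow the forecaster's thinking. The forecaster reasoned that this exchange of two sigma bonds would have no orbital pathway free of an antibonding interaction across the ring. It concluded that the step would be intrinsically costly. The forecaster argued that the formyl group on C1 would help little, and it thought the hydroxyl and methyl groups on C6 would add only modest stabilisation. It inferred a figure for the barrier from these thoughts. The forecaster judged the exchange to be close to balanced in energy, with a small net change. It concluded that the transition state should be central. The forecaster pictured the forming C1-C7 bond stretched well beyond a normal carbon-carbon bond. It expected the breaking C7-H7 bond to be lengthened, with H7 bridging its two carbon partners.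

Now we can go to the calculation, one item at a time. Take C7-H7, the bond in partner A that breaks. The computed path has C7-H7 measuring 1.10 Å at the reactant end of the path and C7-H7 measuring 1.52 Å at the transition state. The forecast of 1.40 Å for C7-H7 is 0.12 Å shorter than the calculated value.

Now the new bond between the partners, C1-C7. The optimised structures hold C1-C7 measuring 1.51 Å at the product end of the path and C1-C7 measuring 1.94 Å at the transition state. The forecast of 2.15 Å for C1-C7 is 0.21 Å longer than the calculated value.

Two bonds of the ring remain. The optimised geometry has C6-C1 measuring 2.00 Å and C6-H7 measuring 1.54 Å.

Lengths are one measure, and the electrons give us another. Bond orders are Wiberg bond orders in the IAO basis and charges are IAO charges, at B3LYP-D3(BJ)/def2-SVP. Look at H7, the atom that moves between the partners. The calculation shows H7 with a charge of 0.13 e at the reactant end of the path and H7 with a charge of 0.26 e at the transition state. Turn then to the ring's bonds, taking the two carbon-carbon bonds as a pair. They carry a bond order of 0.46 for C1-C7 and a bond order of 0.39 for C6-C1. The two bonds to H7 carry a bond order of 0.21 for C7-H7 and a bond order of 0.19 for C6-H7. Each of these can be set on its own scale, from its starting value to its final one. C1-C7 has covered 46% of the way to its product bond order, and C6-C1 has covered 58% of the way to its product bond order. Likewise, C7-H7 has covered 78% of the way to its product bond order, and C6-H7 has covered 20% of the way to its product bond order. The four forming and breaking bonds have made 50% of their change in bond order on average. The blind forecast that the transition state would be central holds: the saddle point is central.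

That leaves the energy of the climb. The level is ωB97M-V/def2-TZVP//B3LYP-D3(BJ)/def2-SVP in the gas phase and the energies are given in electronic energy, unless something else is named; a barrier is counted from the separated molecules. Each molecule must be bent out of its relaxed shape, and that has a price. Partner A requires 40.6 kcal/mol of electronic energy to distort partner A into its transition-state shape at B3LYP-D3(BJ)/def2-SVP in the gas phase. Partner B requires 46.7 kcal/mol of electronic energy to distort partner B into its transition-state shape at B3LYP-D3(BJ)/def2-SVP in the gas phase. Once the two meet, the computed result is an electronic interaction energy of -7.4 kcal/mol between the two distorted partners at the transition state at B3LYP-D3(BJ)/def2-SVP in the gas phase. For the climb itself, the calculation gives a barrier of 79.8 kcal/mol in electronic energy above the separated molecules at B3LYP-D3(BJ)/def2-SVP in the gas phase. Next comes a barrier of 85.2 kcal/mol in electronic energy above the separated molecules at ωB97M-V/def2-TZVP//B3LYP-D3(BJ)/def2-SVP in the gas phase. The blind forecast of 78.0 kcal/mol for the barrier in electronic energy above the separated molecules at ωB97M-V/def2-TZVP//B3LYP-D3(BJ)/def2-SVP in the gas phase lies 7.2 kcal/mol under the calculated value.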